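Does the step `O=[C:3]=[CH:2]/[CH:6]=[CH:5]\[CH:8]=[CH:4]/c1ccco1>>O=[C:3]1[CH:2]=[CH:6][CH:5]=[CH:8][C@H:4]1c1ccco1` make C3-C4, and does it break any bond between its labelled atoms?

The step drawn here, read from left to right, is a six-electron ring closure of a dienylketene to a cyclohexa-2,4-dienone.

What stands on the left? The molecule `O=[C:3]=[CH:2]/[CH:6]=[CH:5]\[CH:8]=[CH:4]/c1ccco1` is an open chain with a ketene end: C3 is doubly bonded to the oxygen and doubly bonded to C2. C2 is singly bonded to C6, C6-C5 is a double bond, C5-C8 is a single bond, and C8-C4 is a double bond.

What stands on the right? The molecule `O=[C:3]1[CH:2]=[CH:6][CH:5]=[CH:8][C@H:4]1c1ccco1` has a six-membered ring of the carbon atoms C3, C2, C6, C5, C8 and C4, with C3 as its ketone carbon.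

Which bonds change? C3-C4 forms and closes the ring; it is the one new bond. Between the labelled atoms, no bond is lost. C3-C2 drops to a single bond, C2-C6 rises to a double bond, C6-C5 drops to a single bond, C5-C8 rises to a double bond, and C8-C4 drops to a single bond.

What sits at the reacting atoms? C4 bears one hydrogen and a furan ring, joined through the ring carbon next to the furan oxygen. C3 bears no hydrogen on either side. On the right, C4 has four different neighbours and is drawn as a stereocentre.

Reaction energies are differences between the reactant and the product, each at its lowest located minimum; the comparison is of electronic energies in the gas phase; the two levels differ in how the energy is computed, not in the structures: the geometries are those of B3LYP-D3(BJ)/def2-SVP. This step's reaction energy reads -15.1 kcal/mol at B3LYP-D3(BJ)/def2-SVP and -12.5 kcal/mol at B3LYP-D3(BJ)/def2-TZVP: a shift of +2.6 kcal/mol. For this class (127 counted steps), shifts run from +2.5 kcal/mol to +4.2 kcal/mol in eight cases of ten, with a median of +3.3 kcal/mol; this step is among those counted and lies inside that span. As to a further step of the class, its reaction energy at B3LYP-D3(BJ)/def2-SVP plus 3.3 kcal/mol stands for the one at B3LYP-D3(BJ)/def2-TZVP, with a margin of 0.9 kcal/mol (how far that span reaches from its median); the margin tells how well the one level can stand in for the other in this class, not how accurate either is. On this step: -15.1 kcal/mol plus 3.3 kcal/mol gives -11.8 kcal/mol; the calculation at B3LYP-D3(BJ)/def2-TZVP has -12.5 kcal/mol, 0.7 kcal/mol away, inside the margin.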